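How high is the barrier for this step, and how long are its two changing bonds at the saddle point, compared with what someone could foresee from the drawing alone?

Let us begin with the forecaster. It could see the structures, the bonds that change, the level, the medium and what was asked, but it could see no number of the calculation. Here is the reaction that lay in front of it: `n1c(N[C@@H]2C(N([C@@H]3[C@@H](C[C@H]([N:6](CCC[CH2:4][Br:9])C(C)(C)C)CC3)NC(=O)C)CC2)=O)c2c(nc1)ccc(c2)C(F)(F)F>>n1cnc2ccc(C(F)(F)F)cc2c1N[C@@H]1C(=O)N([C@@H]2[C@H](NC(C)=O)C[C@H]([N+:6]3(CCC[CH2:4]3)C(C)(C)C)CC2)CC1.[Br-:9]`.

The drawing shows a ring closure in which an amine displaces bromide from its own chain.

Read the drawing slowly. N6 carries a tert-butyl group, a carbon of the cyclohexane ring and a chain of four carbons, and C4, the end of that chain, carries Br9. N6-C4 forms and C4-Br9 breaks. The main product carries a new five-membered ring and a positive charge, and the other product is the bromide anion.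

Now take the forecast, before any numbers. The forecaster reasoned that a neutral molecule gives a cation and an anion here, and that nothing around it would reward this separation of charge. It reasoned that the cost would lie in stretching and polarising the carbon-bromine bond. The forecaster thought that closing a five-membered ring would help, because few rotors would freeze. It expected the tether to prevent a collinear approach, and it expected that to add some cost. The forecaster expected the groups on N6 to be squeezed together at the new ammonium centre, and it reasoned that this would raise the barrier. The forecaster thought the amide and amino hydrogens could help the departing bromide, but it expected that help to be limited. It expected a late, product-like transition state, with much of the charge on the departing bromide. It expected C4-Br9 to be strongly stretched, and it expected N6-C4 to be somewhat longer than in the product. From all this it guessed one figure for the free energy barrier and one length for each changing bond.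

Now the calculation.

The source of both geometries and energies is OrbMol v2, a neural network potential.

Counting starts at the minimum on the reactant side, with gas-phase free energy (Grimme's treatment of low modes, at 298 K and 1 atm), if nothing else is said.

The ring closure has a 26.3 kcal/mol barrier. The path was traced from a single starting conformer.

The blind forecast of 27.0 kcal/mol for the barrier was 0.7 kcal/mol too high.

The two sides of the step differ by a -2.8 kcal/mol reaction energy from one end of the path to the other, with the products still together as an ion pair.

Let us look at the geometry next, and for that we need one definition: GFN2-xTB gave the bond orders, of Wiberg's kind.

Take the bromide side. The saddle point shows a bond order of 0.54 for C4-Br9 in the transition state. The reactant has C4-Br9 at 1.95 Å at the path's start, and the saddle point has a C4-Br9 distance of 2.51 Å at the transition state.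

The guess of 2.60 Å for C4-Br9 was 0.09 Å too long.

Now the nitrogen side. The saddle point shows a bond order of 0.31 for N6-C4. The product has an N6-C4 separation of 1.53 Å at the path's product end, and the saddle point has N6-C4 measuring 2.12 Å in the transition state.

The guess of 2.05 Å for N6-C4 proved 0.07 Å too short. By both the bond orders and the lengths, the transition state lies earlier than the late, product-like one that the forecaster expected. The potential stands in for ωB97M-V in def2-TZVPD.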